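Note to self on this one: same starting molecule, two ways out, and the difference is a single landing site. The molecule is `C[C@:2]1([CH:5]=O)[CH:6]=[CH:7][CH:9]=[C:8]1c1cccnc1`, a five-membered carbon ring with C6-C7 and C9-C8 as its two double bonds. C2 is the one saturated ring carbon, and it carries a methyl group and the formyl group, whose carbon is C5. Going round the ring, C2 has two neighbours: C8, which carries the pyridyl ring, and C6, which carries a hydrogen. The formyl group can slide from C2 to either neighbour, and C5-C2 breaks on both paths.

The shift away from the group goes to C6: `C[C@:2]1([CH:5]=O)[CH:6]=[CH:7][CH:9]=[C:8]1c1cccnc1>>C[C:2]1=[C:8](c2cccnc2)[CH:9]=[CH:7][C@@H:6]1[CH:5]=O`. Here C5-C6 forms and C5-C2 breaks. C2-C8 and C7-C9 each rise to a double bond, and C6-C7 and C9-C8 each drop to a single bond. C6 is then the saturated ring carbon, with the formyl group and its hydrogen, while the methyl group and the pyridyl ring stay where they were, now on the two ends of a ring double bond.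

The shift onto the substituted carbon goes to C8: `C[C@@:2]1([CH:5]=O)[CH:6]=[CH:7][CH:9]=[C:8]1c1cccnc1>>C[C:2]1=[CH:6][CH:7]=[CH:9][C@:8]1(c1cccnc1)[CH:5]=O`. The reactant in this drawing is the mirror image of the one above, but either enantiomer can take either path. Here C5-C8 forms and C5-C2 breaks. C2-C6 and C9-C7 each rise to a double bond, and C8-C9 and C7-C6 each drop to a single bond. C8 is then the saturated ring carbon, holding the formyl group and the pyridyl ring at once.

Questions to keep open. How high is the barrier on each path, counted from the shared reactant? How far have the bond being made and the bond being lost come at each transition state? Do the two transition states differ in that respect, or in where they stand along the path? And how do the two products compare?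

Start with the shift away from the group, and fix the bookkeeping for the bonds: bond orders are Wiberg bond orders in the IAO basis, at B3LYP-D3(BJ)/def2-SVP. Following this path to its transition state, C5-C6 has made 49% of its change in bond order at the transition state of the shift away from the group path, while C5-C2 has made 53% of its change in bond order.

Now the heights, with the convention noted once for later: what follows is electronic energy at ωB97M-V/def2-TZVP on geometries from B3LYP-D3(BJ)/def2-SVP in the gas phase wherever nothing else is named, with each barrier counted from the reactant at its lowest located minimum. This path has a barrier on the shift away from the group path of 15.4 kcal/mol in electronic energy above the reactant at its lowest located minimum at B3LYP-D3(BJ)/def2-SVP in the gas phase.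

Over to the other route, where C5 lands on the carbon bearing the pyridyl ring. In the calculation, C5-C8 has made 47% of its change in bond order at the transition state of the shift onto the substituted carbon path, and C5-C2 has made 58% of its change in bond order. This route has a barrier on the shift onto the substituted carbon path of 16.7 kcal/mol in electronic energy above the reactant at its lowest located minimum at B3LYP-D3(BJ)/def2-SVP in the gas phase.

Setting the two routes side by side, from the shift onto the substituted carbon path to the shift away from the group path the barrier in electronic energy above the reactant at its lowest located minimum at ωB97M-V/def2-TZVP//B3LYP-D3(BJ)/def2-SVP in the gas phase goes down by 1.2 kcal/mol, from 16.7 kcal/mol to 15.5 kcal/mol. Back at the fork, the shift away from the group path is favoured over the shift onto the substituted carbon path, of the paths computed.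

What separates the two transition states? Start with the overall progress of the bond changes. The mean share of their change in bond order that the two forming and breaking bonds have made at the transition state of the shift onto the substituted carbon path, 53%, and that at the transition state of the shift away from the group path, 51%, are about the same. And where do they stand along their paths? The transition state is central in both paths. How evenly do the bond changes run at each saddle point? The synchronicity at the transition state of the shift onto the substituted carbon path, 0.89, is smaller than that at the transition state of the shift away from the group path, 0.96. Zooming in on the shift away from the group, C5-C2 and C5-C6 are about equally far along at the transition state of the shift away from the group path.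

That leaves the products, each set against the reactant. The reaction energy in electronic energy between the separate, relaxed molecules of the two sides at ωB97M-V/def2-TZVP//B3LYP-D3(BJ)/def2-SVP in the gas phase on the shift onto the substituted carbon path, 3.4 kcal/mol, is higher than that on the shift away from the group path, 0.3 kcal/mol.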